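Student: How high is the barrier for this step, and what does its transition state look like?

Tutor: The forecaster pictured the ring in `COc1cccc[c:6]1[C:3](=[O:8])[N-:2][Br:7]>>COc1cccc[c:6]1[N:2]=[C:3]=[O:8].[Br-:7]` as a group that would move from C3 to N2 with bromide leaving. As drawn, from left to right, this step is a Hofmann rearrangement of an N-haloamide anion to an isocyanate and a halide ion. Before any number, read the structures with me. The carbonyl carbon C3 carries the ring through C6, a double bond to O8 and a single bond to N2. N2 bears the negative charge and the bromine Br7. The methoxy group stands on the ring carbon next to C6. On the product side C6 is bonded to N2, N2 and C3 share a double bond, C3 and O8 share a double bond, and Br7 stands alone as the bromide ion. So one bond forms, C6-N2, and two break, C6-C3 and N2-Br7.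

The forecaster reasoned that C6 could donate its pi density into the electron-poor nitrogen as bromide left. It reasoned that the methoxy group would raise that density further. It thought that the ortho position would bring the methoxy oxygen close to N2 and give some added stabilisation. The forecaster concluded that the barrier would lie below that of a plain alkyl migrating group. The forecaster argued that the departure of bromide would create the electron demand pulling the ring across. N2-Br7 should therefore be clearly stretched at the transition state. C6-C3 should be lengthened but not yet severed. The new contact from C6 to N2 should still be long. The forecaster reasoned that a large driving force would keep the geometry from looking like the product. It judged that the stretching of N2-Br7 would keep it from being very early. The forecaster concluded that the transition state would be central.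

Student: And what comes out of the calculation?

Tutor: Start with the height of the step, and with what the energies mean. Barriers are counted from the reactant at its lowest located minimum; unless something else is named they are given in electronic energy with zero-point energy, in a conductor-like polarizable continuum model of water, at ωB97M-V/def2-TZVP//B3LYP-D3(BJ)/ma-def2-SVP (with p functions on hydrogen); the geometries were optimised in that medium too. With the saddle point and the minima on both sides kept as optimised at B3LYP-D3(BJ)/ma-def2-SVP (with p functions on hydrogen), the barrier in electronic energy with zero-point energy above the reactant at its lowest located minimum in a conductor-like polarizable continuum model of water comes to 12.0 kcal/mol at B3LYP-D3(BJ)/ma-def2-SVP (with p functions on hydrogen), 16.3 kcal/mol at M06-2X/def2-TZVP, 13.8 kcal/mol at PBE0-D3(BJ)/def2-TZVP, 15.7 kcal/mol at ωB97X-D/def2-TZVP and 16.8 kcal/mol at ωB97M-V/def2-TZVP. The blind forecast of 17.0 kcal/mol for the barrier in electronic energy with zero-point energy above the reactant at its lowest located minimum at ωB97M-V/def2-TZVP//B3LYP-D3(BJ)/ma-def2-SVP (with p functions on hydrogen) in a conductor-like polarizable continuum model of water lies 0.2 kcal/mol over the calculated value and counts as a hit. Between the two sides of the step the calculation finds a -43.0 kcal/mol reaction energy in electronic energy with zero-point energy between the separate, relaxed molecules of the two sides at ωB97M-V/def2-TZVP//B3LYP-D3(BJ)/ma-def2-SVP (with p functions on hydrogen) in a conductor-like polarizable continuum model of water. On the path itself, the path runs in one stage.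

Now the geometry, bond by bond. The path carries C6-C3 from a C6-C3 distance of 1.52 Å at the reactant end of the path to a C6-C3 distance of 1.59 Å at the transition state. The forecast of 1.85 Å for C6-C3 is 0.26 Å longer than the calculated value. Next comes the bond to the bromine, where N2-Br7 goes from an N2-Br7 distance of 1.96 Å at the reactant end of the path to an N2-Br7 distance of 2.55 Å at the transition state. The forecast of 2.45 Å for N2-Br7 is 0.10 Å shorter than the calculated value and counts as a hit. The new contact stands at a C6-N2 distance of 1.93 Å, on the way to a C6-N2 distance of 1.39 Å at the product end of the path.

How far has each bond come, then? Charges are IAO charges and bond orders are Wiberg bond orders in the IAO basis, at B3LYP-D3(BJ)/ma-def2-SVP (with p functions on hydrogen). The three drawn bonds show N2-Br7 with a bond order of 0.32 at the transition state, C6-C3 with a bond order of 0.71 and C6-N2 with a bond order of 0.36. Beside them stand C3-N2 with a bond order of 1.62 and C3-O8 with a bond order of 1.56. The bromine carries -0.10 e on Br7 at the reactant end of the path and then -0.70 e on Br7 at the transition state. The nitrogen carries -0.57 e on N2 at the reactant end of the path and then -0.36 e on N2 at the transition state. N2-Br7 stands at 65% of its change in bond order. On the ring side, C6-N2 stands at 32% of its change in bond order, and C6-C3 stands at 23% of its change in bond order. On average the three forming and breaking bonds stand at 40% of their change in bond order. The blind forecast that the transition state would be central does not hold: the transition state is early.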